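The first molecule, `C[C:4](C)=[C:5]=[NH:7]`, carries two methyl groups on C4. C4 is doubly bonded to C5, and C5 is doubly bonded to N7, which holds the hydrogen H7. The second molecule, `O=[C:9]=[O:8]`, has the carbon C9 between two oxygen atoms, one of them O8.

What has to change to reach `C[C:4](C)([C:9](=O)[OH:8])[C:5]#[N:7]`? In the product C4 bears both methyl groups, the cyano group and the carboxylic acid group. The bond C4-C9 forms and the bond O8-H7 forms, while N7-H7 breaks. C4-C5 drops to a single bond, C5-N7 rises to a triple bond, and C9-O8 drops to a single bond. The whole reaction reads `C[C:4](C)=[C:5]=[NH:7].O=[C:9]=[O:8]>>C[C:4](C)([C:9](=O)[OH:8])[C:5]#[N:7]`.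

Which atoms take part at the saddle point? They are C4, C5, N7, H7, O8 and C9, and in the transition state these reacting atoms form a ring of six atoms.

Where do the structures come from? The saddle point and the minima on both sides of it were optimised at B3LYP-D3(BJ)/def2-SVP, in the gas phase. Each of the other levels is a single point on those structures. A convention is needed once the talk turns to energies: unless something else is named, an energy here is an electronic energy at B3LYP-D3(BJ)/def2-SVP in the gas phase, and a barrier is counted from the separated molecules.

How high is the barrier of this step, and what becomes of that number when the level is exchanged? The shifts come ahead of the barriers, taken from the geometry's own level outward.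

What does leaving out the dispersion term of the name do? As computed, in electronic energy in the gas phase, the change from B3LYP-D3(BJ)/def2-SVP to B3LYP/def2-SVP//B3LYP-D3(BJ)/def2-SVP raises the barrier, counted from the separated molecules, by 5.5 kcal/mol.

What does the next level do, with another name and another basis set? For this saddle point, in electronic energy in the gas phase, the change from B3LYP-D3(BJ)/def2-SVP to M06-2X/def2-TZVP//B3LYP-D3(BJ)/def2-SVP raises the barrier, counted from the separated molecules, by 4.6 kcal/mol.

And the remaining level? In the calculation, in electronic energy in the gas phase, the change from B3LYP-D3(BJ)/def2-SVP to ωB97M-V/def2-TZVP//B3LYP-D3(BJ)/def2-SVP raises the barrier, counted from the separated molecules, by 5.3 kcal/mol.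

What, then, are the barriers themselves, in the same order of levels? For the addition of `O=C=O` to `CC(C)=C=N`, keeping the structures of the saddle point and of the minima on both sides as B3LYP-D3(BJ)/def2-SVP gave them, the barrier in electronic energy above the separated molecules in the gas phase is 21.9 kcal/mol at B3LYP-D3(BJ)/def2-SVP, 27.4 kcal/mol at B3LYP/def2-SVP, 26.4 kcal/mol at M06-2X/def2-TZVP and 27.2 kcal/mol at ωB97M-V/def2-TZVP.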